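`N#CC[N:1]=[N+:4]=[N-:8].C[C:9]#[C:7]c1ccc(Br)cc1`

If we trade the group on C7 of this alkyne, what happens to the barrier, and which distance at the transition state goes with it?

On the board we have the 4-bromophenyl member, drawn with labels on the reacting atoms: `N#CC[N:1]=[N+:4]=[N-:8].C[C:9]#[C:7]c1ccc(Br)cc1>>C[c:9]1[n:1](CC#N)[n:4][n:8][c:7]1-c1ccc(Br)cc1`. The azide is `N#CC[N:1]=[N+:4]=[N-:8]`, and it stays the same throughout. The benzyl member uses the alkyne `C[C:9]#[C:7]Cc1ccccc1` as its partner. Two bonds form, N1-C9 and N8-C7. The drawn product, `Cc1c(-c2ccc(Br)cc2)nnn1CC#N`, contains a ring of five atoms.

Now we look at where the variation sits. It stands directly on C7, an atom that gains a bond. C9, the other alkyne carbon, carries a methyl group in both members. In the 4-bromophenyl member, a ring is attached straight to C7, with bromine opposite the point of attachment. In the benzyl member, a methylene group stands between C7 and the ring.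

That leaves several open questions on the board. Does the barrier move, and in which direction? At the transition state, does the distance at C7 respond, the distance at C9, or both? How evenly do the two new bonds form in each member? Where does each path end?

We need one convention before any energy: unless something else is named, barriers are counted from the complex of the two partners and given in electronic energy, in the gas phase, at ωB97M-V/def2-TZVP//B3LYP-D3(BJ)/def2-SVP. In the calculation, from the benzyl member to the 4-bromophenyl member the barrier in electronic energy above the complex of the two partners at ωB97M-V/def2-TZVP//B3LYP-D3(BJ)/def2-SVP in the gas phase goes up by 2.3 kcal/mol, from 23.2 kcal/mol to 25.5 kcal/mol.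

Now we turn to the transition states, and we need the terms for them: bond orders are Wiberg bond orders in the IAO basis and charges are IAO charges, at B3LYP-D3(BJ)/def2-SVP. As a general position on the path, the transition state is early in both members.

We begin at the atom carrying the varied group. How long is N8-C7 in the two members? N8-C7 at the transition state of the benzyl member, 2.15 Å, is shorter than that bond at the transition state of the 4-bromophenyl member, 2.21 Å. We then cross to C9 and ask the same of N1-C9. N1-C9 at the transition state of the benzyl member, 2.29 Å, is longer than that bond at the transition state of the 4-bromophenyl member, 2.23 Å.

Next, we compare the two distances within each structure. For the benzyl member, N8-C7 at the transition state of the benzyl member, 2.15 Å, is shorter than N1-C9, 2.29 Å. For the 4-bromophenyl member, N1-C9 at the transition state of the 4-bromophenyl member, 2.23 Å, and N8-C7, 2.21 Å, are about the same.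

How far has each bond come? At the transition state of the benzyl member, N8-C7 and N1-C9 are about equally far along. At the transition state of the 4-bromophenyl member, N8-C7 and N1-C9 are about equally far along.

What about the charges on the four atoms that gain bonds? The two members are about the same in the charge on N1, the charge on N8, the charge on C9 and the charge on C7, all at the transition state.

Where does the step end? The reaction energy in electronic energy between the minima at the two ends of the path at ωB97M-V/def2-TZVP//B3LYP-D3(BJ)/def2-SVP in the gas phase for the 4-bromophenyl member, -67.9 kcal/mol, is higher than that for the benzyl member, -71.2 kcal/mol.

We take one more view of the two barriers. The benzyl member has a 19.1 kcal/mol barrier in electronic energy above the complex of the two partners at B3LYP-D3(BJ)/def2-SVP in the gas phase for the benzyl member. The 4-bromophenyl member shows a 22.1 kcal/mol barrier in electronic energy above the complex of the two partners at B3LYP-D3(BJ)/def2-SVP in the gas phase for the 4-bromophenyl member.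

And the N1-C9 distance at the transition state, beside the barrier?

In this pair the lower barrier in electronic energy above the complex of the two partners at ωB97M-V/def2-TZVP//B3LYP-D3(BJ)/def2-SVP in the gas phase goes with the longer N1-C9 distance at the transition state.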